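`O=[c:3]1[o:8][n:4][c:1](-[c:9]2ccc(-c3ccc(Br)cc3)nc2)[o:2]1`

An aryl group on C1 and a carbonyl oxygen on C3 are what sit at the reacting atoms of the step `O=[c:3]1[o:8][n:4][c:1](-[c:9]2ccc(-c3ccc(Br)cc3)nc2)[o:2]1>>O=[C:3]=[O:8].Brc1ccc(-c2cc[c:9]([N:4]=[C:1]=[O:2])cn2)cc1`. As drawn, from left to right, this step is a loss of carbon dioxide from a dioxazolone to an isocyanate (the Lossen type). The reactant `O=[c:3]1[o:8][n:4][c:1](-[c:9]2ccc(-c3ccc(Br)cc3)nc2)[o:2]1` is built on a five-membered ring of C1, O2, C3, O8 and N4. C3 carries the exocyclic carbonyl oxygen and stands between the ring oxygens O2 and O8. O8 is bonded to N4, and N4 is joined to C1 by the ring's carbon-nitrogen double bond. C1 stands between N4 and O2 and bears the ring's single substituent through C9. C9 belongs to a pyridine ring and is separated from the pyridine nitrogen by one carbon. The pyridine carbon para to C9, itself bonded to the pyridine nitrogen, carries a phenyl ring, and a bromine stands on that phenyl ring para to the bond between the two rings. No hydrogen stands on C1, C3, N4 or C9. Three bonds break and one forms. N4-O8 breaks. C3-O2 breaks, so the five-membered ring comes apart into two fragments. C9-C1 breaks and C9-N4 forms, so the pyridine ring passes from carbon to nitrogen. O8-C3 rises to a double bond, and C3 leaves with O8 and its carbonyl oxygen as the carbon dioxide `O=C=O`. C1-O2 rises to a double bond, and in `[O:2]=[C:1]=[N:4][c:9]1ccc(-c2ccc(Br)cc2)nc1` C1 bears two double bonds, one to N4 and one to O2, while N4 bears the pyridine ring through C9. The geometries come from B3LYP-D3(BJ)/def2-SVP; the barriers, electronic energies in the gas phase, count from the reactant at its lowest located minimum. Between B3LYP-D3(BJ)/def2-SVP and B3LYP-D3(BJ)/def2-TZVP this step's barrier moves by -4.4 kcal/mol: from 42.1 kcal/mol to 37.7 kcal/mol. In its class, 132 steps computed alike, the same change comes to -3.9 kcal/mol in the median and to between -4.5 kcal/mol and -3.1 kcal/mol in eight of ten: this step lies inside that span. The barrier at B3LYP-D3(BJ)/def2-SVP with the class's median added came within 0.8 kcal/mol of the barrier at B3LYP-D3(BJ)/def2-TZVP in eight of ten or more of these steps: allow for as much on a next step of the class. For this step too the sum came within the allowance: 38.2 kcal/mol, 0.5 kcal/mol from its barrier at B3LYP-D3(BJ)/def2-TZVP. On the same geometries the more reliable ωB97M-V/def2-TZVP gives this step a barrier of 45.0 kcal/mol.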